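`c1ccc([N+:9](=[CH2:7])[O-:1])cc1.Brc1ccc([C:2]#[CH:4])cc1`

Two bonds have to be made, C7-C4 and O1-C2, and the reaction as drawn is `c1ccc([N+:9](=[CH2:7])[O-:1])cc1.Brc1ccc([C:2]#[CH:4])cc1>>Brc1ccc([C:2]2=[CH:4][CH2:7][N:9](c3ccccc3)[O:1]2)cc1`. The molecule `[CH2:7]=[N+:9]([O-:1])c1ccccc1` has C7 as a methylene carbon joined by a double bond to N9. N9 bears a formal positive charge and carries a phenyl ring, and O1, bound to N9, bears a formal negative charge. The molecule `[CH:4]#[C:2]c1ccc(Br)cc1` has a triple bond between C4, the terminal carbon with its one hydrogen, and C2, which carries the para-bromophenyl ring. The new bonds join the two ends of the unit C7, N9, O1 to the two ends of the alkyne: C7 goes to the terminal carbon C4, and O1 goes to C2, the carbon that bears the aryl ring. In the same step C7-N9 drops to a single bond, and C4-C2 drops to a double bond. The product `Brc1ccc([C:2]2=[CH:4][CH2:7][N:9](c3ccccc3)[O:1]2)cc1` carries a five-membered ring. Its ring atoms run O1, N9, C7, C4, C2, and N9 and O1 carry no formal charge there. C7 is now a ring methylene between N9 and C4, C4 keeps its hydrogen, and C2 holds O1 and the aryl ring.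

The step drawn here, read from left to right, is a 1,3-dipolar cycloaddition of a nitrone to an alkyne.

The drawing leaves open how the energy runs along the path, where the transition state lies and how the two new bonds share the change. Throughout, by bond order is meant the Wiberg bond order in the IAO basis. For the path, unless something else is named, an energy here is an electronic energy at B3LYP-D3(BJ)/def2-SVP in the gas phase and a barrier is counted from the complex of the two partners. The pairs of atoms to look at are C7 with C4, and O1 with C2. 2% into the stretch of the path in which the bonds change, the electronic energy at B3LYP-D3(BJ)/def2-SVP in the gas phase stands at 6.7 kcal/mol above the complex of the two partners; C7-C4 is 2.68 Å long (bond order 0.06), O1-C2 is 2.60 Å long (0.05).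

Where does the transition state lie? The transition state is reached at 35% of the stretch of the path in which the bonds change. Judged by how far the bond changes have come at the transition state, 28% on average (under 40% early, over 60% late), the transition state is early; the per cent of the stretch says where it lies on the way, which is another measure. How high is the barrier there? The climb comes out as a barrier of 12.5 kcal/mol above the complex of the two partners, in electronic energy at B3LYP-D3(BJ)/def2-SVP in the gas phase. Beside it stands a barrier of 15.5 kcal/mol above the complex of the two partners, in electronic energy at ωB97M-V/def2-TZVP//B3LYP-D3(BJ)/def2-SVP in the gas phase.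

Do C7-C4 and O1-C2 change together or one after the other? Along the path C7-C4 changes before O1-C2. C7-C4 reaches half of its change at 44% of the stretch of the path in which the bonds change, and O1-C2 reaches half of its change at 63% of that stretch. Along the path the bonds change in one stage.

Beyond the transition state, the atoms to look at are again C7, C4, O1 and C2. 49% into the stretch of the path in which the bonds change, the electronic energy at B3LYP-D3(BJ)/def2-SVP in the gas phase stands at 8.9 kcal/mol above the complex of the two partners; C7-C4 is 1.94 Å long (bond order 0.61), O1-C2 is 2.16 Å long (0.37). In the calculation, from the point at 49% of that stretch the energy has 55.5 kcal/mol yet to fall to the minimum at the product end of the path. The calculation gives a -46.6 kcal/mol reaction energy between the minima at the two ends of the path, in electronic energy at B3LYP-D3(BJ)/def2-SVP in the gas phase.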